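Which bonds have to be made and broken in `CCC(=O)[C:2]1=[CH:4][C:9](=O)[CH2:7]1>>CCC(=O)[C:2]([CH:4]=[C:9]=O)=[CH2:7]`? C9-C7 breaks. In the drawn structures, C4-C2 drops to a single bond, while C2-C7 and C9-C4 each rise to a double bond. The ring of the reactant has four atoms, and the product has no ring. The propanoyl group stays on C2 throughout.

As drawn, from left to right, this step is an electrocyclic ring opening of a cyclobutenone to a vinylketene.

How high is the barrier of this step, and does one saddle point carry only one such number? Which kind of energy is being quoted, and from which minimum does the count begin?

The plain electronic barrier settles the first of these. Unless something else is named, an energy here is an electronic energy at ωB97M-V/def2-TZVP on geometries from B3LYP-D3(BJ)/def2-SVP in the gas phase and a barrier is counted from the reactant at its lowest located minimum. For this saddle point, the calculation finds a barrier of 29.4 kcal/mol at ωB97M-V/def2-TZVP//B3LYP-D3(BJ)/def2-SVP in the gas phase, in electronic energy, above the reactant at its lowest located minimum.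

What happens to that number once the nuclei are allowed their zero-point motion? The same saddle point carries a barrier of 28.0 kcal/mol at ωB97M-V/def2-TZVP//B3LYP-D3(BJ)/def2-SVP in the gas phase, in electronic energy with zero-point energy, above the reactant at its lowest located minimum. Seen as a shift, going from electronic energy to electronic energy with zero-point energy at B3LYP-D3(BJ)/def2-SVP in the gas phase lowers the barrier, counted from the reactant at its lowest located minimum, by 1.4 kcal/mol.

And with the thermal terms of enthalpy? Here the step shows a barrier of 27.9 kcal/mol at ωB97M-V/def2-TZVP//B3LYP-D3(BJ)/def2-SVP in the gas phase, in enthalpy, above the reactant at its lowest located minimum.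

Where does the free energy place it? With every vibration treated as harmonic, the computed value is a barrier of 28.1 kcal/mol at ωB97M-V/def2-TZVP//B3LYP-D3(BJ)/def2-SVP in the gas phase, in free energy (harmonic, 1 atm), above the reactant at its lowest located minimum. As a shift, going from electronic energy to free energy (harmonic, 1 atm) at B3LYP-D3(BJ)/def2-SVP in the gas phase lowers the barrier, counted from the reactant at its lowest located minimum, by 1.3 kcal/mol.

What changes when the soft vibrations get a different treatment? The method after Grimme places the entropy of each vibration between that of a harmonic oscillator and that of a free rotor, the softer the vibration the closer to the rotor, and it keeps zero-point energy and enthalpy harmonic. For this step, that treatment yields a barrier of 28.0 kcal/mol at ωB97M-V/def2-TZVP//B3LYP-D3(BJ)/def2-SVP in the gas phase, in free energy (low modes after Grimme, 1 atm), above the reactant at its lowest located minimum.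

Does the standard state touch the result? The harmonic treatment now comes to a barrier of 28.1 kcal/mol at ωB97M-V/def2-TZVP//B3LYP-D3(BJ)/def2-SVP in the gas phase, in free energy (harmonic, 1 M), above the reactant at its lowest located minimum. The treatment after Grimme comes to a barrier of 28.0 kcal/mol at ωB97M-V/def2-TZVP//B3LYP-D3(BJ)/def2-SVP in the gas phase, in free energy (low modes after Grimme, 1 M), above the reactant at its lowest located minimum.

From where is the barrier counted? All the values so far start at the reactant at its lowest located minimum. The minimum at the reactant end of the path is a starting point of its own, and from there the calculation reaches a barrier of 27.1 kcal/mol at ωB97M-V/def2-TZVP//B3LYP-D3(BJ)/def2-SVP in the gas phase, in electronic energy, above the minimum at the reactant end of the path.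

Where does the step lead?

The step has a -5.1 kcal/mol reaction energy at ωB97M-V/def2-TZVP//B3LYP-D3(BJ)/def2-SVP in the gas phase, in electronic energy, between the minima at the two ends of the path.

The path has a -7.8 kcal/mol reaction energy at B3LYP-D3(BJ)/def2-SVP in the gas phase, in electronic energy, between the minima at the two ends of the path.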